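`O=C[C:8]1=[C:3](C(F)(F)F)[C@@H:9]2CC[C@H:6]1[C:5]2=[O:7]>>O=C[C:8]1=[CH:6]CC[CH:9]=[C:3]1C(F)(F)F.[C-:5]#[O+:7]`

`CCC[C:8]1=[C:3](C(F)(F)F)[C@H:9]2CC[C@@H:6]1[C:5]2=[O:7]>>CCC[C:8]1=[CH:6]CC[CH:9]=[C:3]1C(F)(F)F.[C-:5]#[O+:7]`

Read from left to right, both reactions drawn here are of one class: each is a cheletropic loss of carbon monoxide from a cyclic ketone to a diene.

One change separates the two structures: the group on C8 is formyl in the formyl member and a straight propyl chain in the propyl member. Everything else is common to both, and I note it once. Each reactant is a bridged bicyclic ketone. Its six-membered carbon ring runs through C8, C3, C9, two methylene carbons and C6, with a double bond between C3 and C8. C3 carries a trifluoromethyl group. C9 and C6 are the bridgeheads, each with one hydrogen, and the carbonyl carbon C5, double-bonded to O7, spans them as a one-atom bridge.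

Two bonds break: C9-C5 and C6-C5. No new bond forms between atoms that start out unbonded. Inside the six-membered ring, C9-C3 rises to a double bond, C8-C6 rises to a double bond, and C3-C8 drops to a single bond. The products are carbon monoxide, made of C5 and O7 with a triple bond between them, and a six-membered ring with two conjugated double bonds, still carrying the trifluoromethyl group on C3 and the varied group on C8.

Where the varied group sits: C8 is on neither breaking bond. It is directly next to C6, which loses its bond to C5, and it is an end of both C3-C8 and C8-C6.

No lower barrier is named where the two lie within 1.0 kcal/mol; both members' barriers are counted from the reactant at its lowest located minimum; the barriers are given in electronic energy, all of them at B3LYP-D3(BJ)/def2-SVP; one set of geometries, from the gas phase, serves both media.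

In the gas phase, the formyl member has a barrier of 32.6 kcal/mol and the propyl member one of 35.7 kcal/mol: the formyl member has the lower barrier, by 3.1 kcal/mol.

The formyl member comes to a barrier of 33.6 kcal/mol in a conductor-like polarizable continuum model of acetonitrile, the propyl member to one of 37.5 kcal/mol: the two lie 3.9 kcal/mol apart, and the formyl member has the lower barrier.

Going from the gas phase to the conductor-like model of acetonitrile, the barrier of the formyl member moves by +1.0 kcal/mol, that of the propyl member by +1.8 kcal/mol; with its sign, as the propyl member's barrier less the formyl member's, the gap reads +3.1 kcal/mol and then +3.9 kcal/mol: a move of 0.8 kcal/mol.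

For the 320 pairs counted in this class, which 264 reactions make up, the median size of a barrier's move is 2.0 kcal/mol, that of a gap's move 0.3 kcal/mol; 0.6 kcal/mol or less is the move of eight gaps in ten; of the 131 pairs with a called gap in the gas phase the order is the same in the conductor-like model of acetonitrile for 116, the other way round for none and too close to call for 15; this pair is one of those counted.

If a further pair of this class is in question, the estimate of the gap in the conductor-like model of acetonitrile is the gap in the gas phase, to within 0.6 kcal/mol in eight cases of ten; a barrier by itself moves by 2.0 kcal/mol in the median, at least twice as far as a gap (0.3 kcal/mol); these numbers are on the change of medium alone, not on how true the continuum model is.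

This pair's gap moves by 0.8 kcal/mol, beyond the allowance of 0.6 kcal/mol; the formyl member has the lower barrier in the gas phase and in the conductor-like model of acetonitrile alike: the order holds.

How often such an estimate holds was counted on some computed cases of the class; for further cases it may hold less often.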